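`O=c1o[cH:5][cH:9][c:4](-c2ccccc2)[cH:1]1.C[C:6]#[CH:8]`

The ring partner is the same in all four members: `O=c1o[cH:5][cH:9][c:4](-c2ccccc2)[cH:1]1`. C1 stands next to the carbonyl carbon and next to C4, which bears the phenyl group. C5 stands next to the ring oxygen. C9 joins C5 to C4. The alkyne partner has a hydrogen on C8 and the varying group on C6: methyl in `C[C:6]#[CH:8]`, methoxy in `CO[C:6]#[CH:8]`, hydroxymethyl in `OC[C:6]#[CH:8]` and trifluoromethyl in `FC(F)(F)[C:6]#[CH:8]`.

What must happen to these atoms? The methyl member shows it: `O=c1o[cH:5][cH:9][c:4](-c2ccccc2)[cH:1]1.C[C:6]#[CH:8]>>C[C:6]1=[CH:8][C@H:5]2OC(=O)[C@@H:1]1[C:4](c1ccccc1)=[CH:9]2`. C1-C6 and C5-C8 are the two new bonds. C4-C9 rises to a double bond. C1-C4 drops to a single bond, and C9-C5 drops to a single bond. The triple bond of the alkyne is left as a double bond, and the lactone stays on as a bridge in the product. The other three members make the same changes at the same labelled atoms.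

Where do the four groups differ? In the methoxy member an oxygen is bonded directly to C6. In the other three a carbon is bonded to C6: it bears three hydrogens in the methyl member, two hydrogens and a hydroxyl in the hydroxymethyl member, and three fluorines in the trifluoromethyl member. The group stands on one end of the new C1-C6 bond in every member.

What order of barriers would the structures lead one to? The forecaster reasoned that the methoxy group would act as a strong donor and concentrate nucleophilic character on C8. It reasoned that C5 would be the electrophilic terminus for C8 to attack. The forecaster judged that this pairing should give the lowest barrier. The trifluoromethyl group was thought to pull the other way and make the alkyne a good acceptor. The forecaster expected that this member would come second because the ring should be a poorer donor than acceptor. The hydroxymethyl and methyl groups should have little electronic bias, and both should sit higher. The forecaster thought that the hydroxyl could reach the lactone carbonyl oxygen and bring the hydroxymethyl member slightly below the methyl member.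

Then the energies. What follows is electronic energy at ωB97M-V/def2-TZVP on geometries from B3LYP-D3(BJ)/def2-SVP in the gas phase wherever nothing else is named, with each barrier counted from the separated molecules. On the sequence of the four barriers, the blind forecast that the barriers would rise in the order the methoxy member, the trifluoromethyl member, the hydroxymethyl member and the methyl member does not hold: in rising order of the barrier in electronic energy above the separated molecules at ωB97M-V/def2-TZVP//B3LYP-D3(BJ)/def2-SVP in the gas phase: the trifluoromethyl member, 19.8 kcal/mol; the hydroxymethyl member, 21.0 kcal/mol, and the methoxy member, 21.6 kcal/mol, about the same; the methyl member, 23.6 kcal/mol. The series spans a range of 3.8 kcal/mol between the lowest and the highest value of the barrier in electronic energy above the separated molecules at ωB97M-V/def2-TZVP//B3LYP-D3(BJ)/def2-SVP in the gas phase in the series.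

How does the full change compare from member to member? Across the four, in rising order of the reaction energy in electronic energy between the separate, relaxed molecules of the two sides at ωB97M-V/def2-TZVP//B3LYP-D3(BJ)/def2-SVP in the gas phase: the methoxy member, -50.6 kcal/mol; the trifluoromethyl member, -46.4 kcal/mol; the hydroxymethyl member, -42.6 kcal/mol; the methyl member, -39.0 kcal/mol. Does the reaction energy go along with the barrier?

Among the four members, in four of the five pairs that differ in both, the lower barrier in electronic energy above the separated molecules at ωB97M-V/def2-TZVP//B3LYP-D3(BJ)/def2-SVP in the gas phase goes with the lower reaction energy between the separate, relaxed molecules of the two sides, in the other one with the higher.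

The next quantity is the charge on C6. Here the bond orders are of Wiberg's kind, in the IAO basis and the charges are IAO charges, at B3LYP-D3(BJ)/def2-SVP. On the atom that carries the group, in rising order of the charge on C6 at the transition state: the trifluoromethyl member, -0.09 e; the hydroxymethyl member, -0.03 e; the methyl member, 0.01 e; the methoxy member, 0.15 e. Does the charge on C6 at the transition state go along with the barrier?

Among the four members, in four of the five pairs that differ in both, the lower barrier in electronic energy above the separated molecules at ωB97M-V/def2-TZVP//B3LYP-D3(BJ)/def2-SVP in the gas phase goes with the more negative charge on C6 at the transition state, in the other one with the more positive.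

How far apart are the reacting carbons at the transition state? The transition state is early in all four members. Taking the methyl and methoxy members, C1-C6 at the transition state of the methyl member, 2.34 Å, is longer than C5-C8, 2.12 Å, and C1-C6 at the transition state of the methoxy member, 2.22 Å, is shorter than C5-C8, 2.28 Å. Turning to the two remaining members, C5-C8 at the transition state of the hydroxymethyl member, 2.15 Å, is shorter than C1-C6, 2.31 Å, and C1-C6 at the transition state of the trifluoromethyl member, 2.24 Å, and C5-C8, 2.26 Å, are about the same. On progress along the two new bonds, at the transition state of the methoxy member, C1-C6 and C5-C8 are about equally far along, and at the transition state of the trifluoromethyl member, C1-C6 and C5-C8 are about equally far along. Does the C5-C8 distance at the transition state go along with the barrier?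

Among the four members, in every pair that differs in both, the lower barrier in electronic energy above the separated molecules at ωB97M-V/def2-TZVP//B3LYP-D3(BJ)/def2-SVP in the gas phase goes with the longer C5-C8 distance at the transition state; in two further pairs the barrier differs though that distance does not.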